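In the reaction `O=[C:3]1[C@@H:5]2[CH:7]=[CH:4][C@H:11]([O:8]1)[CH:2]=[C:10]2c1ncco1>>O=[C:3]=[O:8].c1coc(-[c:10]2[cH:5][cH:7][cH:4][cH:11][cH:2]2)n1`, the groups on and next to the reacting atoms can be read straight from the drawing. C3 is the carbonyl carbon of a lactone: it carries a doubly bonded oxygen outside the ring, and its single bonds run to O8 and to C5. C5 and C11 are the two bridgehead carbons, and each bears one hydrogen. C5 has single bonds to C3, C7 and C10; C11 has single bonds to O8, C4 and C2. The one substituent on the skeleton stands on C10, directly next to C5: an oxazole ring, attached through the carbon that lies between its nitrogen and its oxygen. C2, the partner of C10 in a drawn double bond, stands next to C11 and bears one hydrogen, and C7 and C4, the partners in the other drawn double bond, bear one hydrogen each.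

As drawn, from left to right, this step is a retro-Diels-Alder loss of carbon dioxide from the bicyclic adduct of a 2-pyrone and an alkyne.

Three bridges of two atoms each span C5 and C11 in the reactant: C3 and O8, then C7 and C4, then C10 and C2. Every ring of the drawn bicycle has six members. Two bonds break, C5-C3 and C11-O8, and these are the two links between the lactone bridge and the bridgeheads: C5-C3 is a carbon-carbon bond and C11-O8 a carbon-oxygen bond. The bridge of C3 and O8 leaves as carbon dioxide, in which O8-C3 rises to a double bond and C3 keeps its carbonyl oxygen. The six carbons that stay behind, C10, C5, C7, C4, C11 and C2, make up the benzene ring of the other product. Within that ring, C5-C7, C5-C10, C4-C11 and C11-C2, drawn single in the reactant, gain double-bond character, and C7-C4 and C10-C2, drawn double in the reactant, drop to bonds of the benzene ring. The oxazole ring stands on C10 on both sides of the arrow, drawn alike in reactant and product.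

How far a bond has come means the share that it has made of its change in Wiberg bond order between the path's two ends; energies are electronic, at B3LYP-D3(BJ)/def2-SVP, in the gas phase, counted from the minimum at the reactant end of the path. The step has a barrier of 13.8 kcal/mol and a reaction energy of -53.9 kcal/mol. At the saddle point C5-C3 measures 1.73 Å (bond order 0.67) and C11-O8 measures 1.93 Å (bond order 0.45). On the mean the two breaking bonds have come 38% of their way at the saddle point; the 372 steps of its class computed alike show a median of 39%, eight of ten between 36% and 41%: this step lies inside that span. Of these steps the half with a reaction energy of -53.4 kcal/mol or under has its saddle points at a median of 39%, the other half at 39%: within a point of each other: in this class the two halves do not part; this step is of the more downhill half. Beside two other classes computed alike, from the most downhill on, each with its median reaction energy and the median of how far the bonds have come at its saddle points: this step's class, 372 steps: -53.4 kcal/mol, 39%; a transfer of two hydrogens from an amine borane to an imine, 82 steps: -20.6 kcal/mol, 38%; a retro-Diels-Alder loss of an alkene from a bicyclooctadiene to an arene, 125 steps: -4.9 kcal/mol, 51%. In 0 of every 100 steps of this step's class the bond that stands in C5-C3's place is further along at the saddle point than the one in C11-O8's, in 83 the other way round; in 17 the two are level or no call can be made; in this step C11-O8 is the further along. On a next step of this step's class allow for 3 points to either side of the class's median: eight of ten or more of its steps lie within that.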